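In `C[C:5](=O)[OH:2].N[CH:9]=[CH2:8]>>C[C:5](=O)[C@H:9](N)[CH2:8][OH:2]`, the bonds to be made are C5-C9 and O2-C8, and the bond to be broken is C5-O2. The steps of one class all share one pattern of changing bonds between the same elements; in this step a carbon-carbon bond forms, a carbon-oxygen bond forms, a carbon-oxygen bond breaks and a carbon-carbon double bond becomes a single bond; the members are steps that start from two molecules, taken from a public data set and computed anew. In the steps of one class the same bonds change and the same ones share an atom; the members have at most 10 non-hydrogen atoms. One molecule is acetic acid, `C[C:5](=O)[OH:2]`: its carboxyl carbon C5 carries a methyl group, a carbonyl oxygen and the hydroxyl oxygen O2, which bears one hydrogen. The other is ethenamine, `[CH2:8]=[CH:9]N`, whose carbon-carbon double bond joins C9 and C8. C9 bears the amino group and one hydrogen; C8 is a methylene end with two hydrogens. Neither molecule carries a formal charge. The bond C9-C8 drops to a single bond. At the saddle point the reacting atoms C5, O2, C8 and C9 form a ring of four atoms. In the product, `C[C:5](=O)[C@H:9](N)[CH2:8][OH:2]`, C5 is a ketone carbon bearing the methyl group, its carbonyl oxygen and C9; C9 is a stereocentre bearing the amino group, one hydrogen, C5 and C8; and C8 is a methylene carbon bearing the hydroxyl group of O2. Counted from the separated molecules: electronic energies, gas phase, geometries from B3LYP-D3(BJ)/def2-SVP throughout. Between B3LYP/def2-SVP and B3LYP-D3(BJ)/def2-SVP this step's barrier moves by -5.5 kcal/mol: from 69.3 kcal/mol to 63.8 kcal/mol. Its class, 179 steps computed alike, has a median of -6.4 kcal/mol for that change, with eight of ten from -8.1 kcal/mol to -5.2 kcal/mol: this step lies inside that span. Take the barrier at B3LYP/def2-SVP of a next step computed alike and add the median of its class; the barrier at B3LYP-D3(BJ)/def2-SVP should lie within 1.7 kcal/mol of that: in the class itself that held for eight of ten or more of the steps. If nothing is added, this step's barrier at B3LYP/def2-SVP is 5.5 kcal/mol off the one at B3LYP-D3(BJ)/def2-SVP; with the median added the sum reads 62.9 kcal/mol and misses by 0.9 kcal/mol: within the allowance. This step is one of the 179 steps counted.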